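`CC(C)/[N:4]=[CH:6]/[O:9][C:5](C)=O>>CC(C)[N:4]([C:5](C)=O)[CH:6]=[O:9]`

`CC(=O)c1ccc(/[N:4]=[CH:6]/[O:9][C:5](C)=O)cc1>>CC(=O)c1ccc([N:4]([C:5](C)=O)[CH:6]=[O:9])cc1`

As drawn, from left to right, either reaction is a Mumm rearrangement.

The isopropyl member and the 4-acetylphenyl member share one reacting chain of four atoms, N4, C6, O9 and C5. In each reactant, C5 is the carbonyl carbon of an acetyl group, bonded to O9 and to a methyl group and doubly bonded to its own oxygen. C6 carries one hydrogen, a single bond to O9 and a double bond to N4. In both reactions, the N4-C5 bond forms and the O9-C5 bond breaks, so the acetyl group passes from O9 to N4. C6-O9 rises to a double bond, and C6-N4 drops to a single bond. C6 thereby becomes a formyl carbon, and each product is an imide, in which one nitrogen bears an acetyl group and a formyl group. The one change between the members is the group on N4, an atom that gains a bond in the reaction. The isopropyl member has there a saturated carbon bearing two methyl groups and one hydrogen. The 4-acetylphenyl member has there a benzene ring, bonded through one ring carbon, with a second acetyl group, a ketone, at the ring position opposite N4. That ketone lies outside the reacting atoms, and its bonds are drawn alike on both sides of the arrow.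

The kind of energy and the medium stay the same throughout: electronic energy, in the gas phase; one set of geometries, from B3LYP-D3(BJ)/def2-SVP, serves both levels; at 1.0 kcal/mol or less a gap counts as too close to call; either member's barrier starts from the reactant at its lowest located minimum.

The isopropyl member comes to a barrier of 25.6 kcal/mol at B3LYP/def2-SVP, the 4-acetylphenyl member to one of 24.3 kcal/mol, a gap of 1.3 kcal/mol with the 4-acetylphenyl member as the lower.

The isopropyl member's barrier stands at 23.5 kcal/mol and the 4-acetylphenyl member's at 22.3 kcal/mol at B3LYP-D3(BJ)/def2-SVP; the gap is 1.2 kcal/mol, and the lower barrier is the 4-acetylphenyl member's.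

With the change of level the isopropyl member's barrier moves by -2.1 kcal/mol and the 4-acetylphenyl member's by -2.0 kcal/mol; with its sign, as the 4-acetylphenyl member's barrier less the isopropyl member's, the gap reads -1.3 kcal/mol and then -1.2 kcal/mol: a move of 0.1 kcal/mol.

Over 136 counted pairs, made of 109 reactions of this class, a gap moves by 0.6 kcal/mol in the median where a barrier moves by 1.3 kcal/mol (sizes alone), and by 1.4 kcal/mol or less in eight pairs of ten; of the 92 pairs whose gap is called at B3LYP/def2-SVP, the order at B3LYP-D3(BJ)/def2-SVP is the same in 67, the reverse in none and too close to call in 25; the count takes in this pair too.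

If a further pair of this class is in question, the gap at B3LYP/def2-SVP stands for the gap at B3LYP-D3(BJ)/def2-SVP, give or take 1.4 kcal/mol in eight cases of ten; against a gap's 0.6 kcal/mol, a barrier's own median move is 1.3 kcal/mol: twice as much or more; how true either level is lies outside these numbers.

The gap of this pair moves by 0.1 kcal/mol, which lies within the 1.4 kcal/mol that covers eight cases of ten; the pair's order holds: the 4-acetylphenyl member has the lower barrier at B3LYP/def2-SVP and at B3LYP-D3(BJ)/def2-SVP.

How often such an estimate holds was counted on some computed cases of the class; for further cases it may hold less often.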